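Rings first. Compound P, `C1C([C@@H]([C@]2(CCCC([C@@H]2C1)(C)C)C)C[C:2]([NH:4][c:5]1cnccn1)=[O:3])=C`, is a fused pair of saturated carbon rings sharing one bond, with an exocyclic methylene on one ring and a pair of methyl groups on one carbon of the other. A side arm leaves the frame through a single methylene carbon and reaches the carbonyl carbon C2, and N4 then links C2 to C5 of a pyrazine ring. Compound Q, `[O:10]=[C:6]([C:8](Cl)=[O:12])[NH:11][c:7]1nc(cs1)-c1ccc(cc1)OC(C)(C)C(=O)O`, has a benzene ring bonded directly to a thiazole ring. Opposite that link, the benzene ring carries an ether oxygen leading to a carboxylic acid arm, and C7 of the thiazole bonds to N11.

The step, each time, is a rotation around the bond from carbon to nitrogen of an N-aryl amide. What is alike at the moving part: each amide nitrogen holds one hydrogen, a carbonyl carbon and an aromatic ring carbon that is itself bonded to a ring nitrogen. What differs there: C2 bears a methylene carbon, whereas C6 bears C8, the carbonyl carbon of an acid chloride. On the aromatic side, C5 belongs to the pyrazine, while C7 sits between sulfur and nitrogen in the thiazole. The source of energies and coordinates is the neural network potential OrbMol v2.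

Note to self: use the carbonyl oxygen as the reference and track what sits on its side, starting at C2 with O3. C5 and H4 of compound P trade places: C5 is on the side of O3 in the form it leaves, H4 in the form it reaches. C2-N4 of compound P moves from 1.37 Å through 1.46 Å in the transition state to 1.39 Å. N4-C5 of compound P turns as well on the way.

Same bookkeeping at C6, with O10 as the reference. The side of O10 of compound Q is held by C7 in the form it leaves and by H11 in the form it reaches. C6-N11 of compound Q reads 1.43 Å in the transition structure, against 1.35 Å in the form it leaves and 1.37 Å in the form it reaches. This amide gives me one extra contact to track, between the amide hydrogen H11 and O12 on the neighbouring carbonyl. H11···O12 of compound Q reads 3.2 Å in the transition structure, against 2.3 Å in the form it leaves and 4.0 Å in the form it reaches. The group joined through C7-N11 of compound Q turns as well. C6-C8 of compound Q turns as well on the way.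

Now the energies. Barriers start from the first minimum, as gas-phase electronic energy. The first path crosses a saddle point 16.0 kcal/mol above the start for compound P, and the second crosses a saddle point 22.3 kcal/mol above the start for compound Q. A single starting conformer stands behind each barrier. The end of compound P lies 4.1 kcal/mol above the start. Counted from the start, the final form of compound Q is 6.3 kcal/mol higher. OrbMol v2 was trained to match ωB97M-V/def2-TZVPD. Before comparing, I redraw both axes side by side: amide nitrogen, carbonyl carbon and aromatic ring carbon in each. A single saddle point was found in each molecule, and more may exist. Then I put the pyrazine beside the thiazole and the methylene carbon beside the acid chloride carbon. The barrier of compound Q is 6.3 kcal/mol higher than that of compound P. Keep the fused carbon frame of compound P and the carboxylic acid arm of compound Q in sight when reading that figure. The molecules differ in more than the groups beside the axis.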